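Question: for the addition of `[CH2:9]=[CH2:6]` to `[CH2:1]=[CH:8]/[CH:3]=[CH:7]/Cl`, what numbers can be quoted as the barrier of the one saddle point?

The bonds change within a ring of six atoms, which runs C1, C8, C3, C7, C6, C9 and back to C1. Four of these atoms belong to the chlorodiene `Cl/[CH:7]=[CH:3]/[CH:8]=[CH2:1]`, in which the chlorine stands on C7, and two belong to the alkene `[CH2:9]=[CH2:6]`. Reading the drawn structures, C1-C9 forms and C7-C6 forms, and with these two new bonds the carbocycle of `Cl[C@H:7]1[CH:3]=[CH:8][CH2:1][CH2:9][CH2:6]1` closes. Inside the diene, C8-C3 rises to a double bond, while C1-C8 drops to a single bond and C3-C7 drops to a single bond. In the alkene, C9-C6 drops to a single bond. The chlorine stays on C7 throughout, and C7 becomes a stereocentre of the product.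

How high does the saddle point lie above the two molecules? And how does that height depend on the kind of energy in which it is quoted? A convention comes first: the level is ωB97M-V/def2-TZVP//B3LYP-D3(BJ)/def2-SVP in the gas phase and the energies are given in electronic energy, unless something else is named; a barrier is counted from the separated molecules.

On that footing the calculation gives a barrier in electronic energy above the separated molecules at ωB97M-V/def2-TZVP//B3LYP-D3(BJ)/def2-SVP in the gas phase that comes to 21.4 kcal/mol. The vibrational ground state is the next thing to include, and going from electronic energy to electronic energy with zero-point energy at B3LYP-D3(BJ)/def2-SVP in the gas phase raises the barrier, counted from the separated molecules, by 2.4 kcal/mol. With that term the computed result is a barrier in electronic energy with zero-point energy above the separated molecules at ωB97M-V/def2-TZVP//B3LYP-D3(BJ)/def2-SVP in the gas phase that comes to 23.8 kcal/mol. Thermal terms lead on to a barrier in enthalpy above the separated molecules at ωB97M-V/def2-TZVP//B3LYP-D3(BJ)/def2-SVP in the gas phase that comes to 22.5 kcal/mol.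

The free energy of activation is the difference in Gibbs energy between the transition state and the starting molecules, and it is the quantity that enters the exponent of the rate expression of transition state theory. For this step, going from electronic energy to free energy (harmonic, 1 atm) at B3LYP-D3(BJ)/def2-SVP in the gas phase raises the barrier, counted from the separated molecules, by 13.8 kcal/mol. The saddle point then stands at a barrier in free energy (harmonic, 1 atm) above the separated molecules at ωB97M-V/def2-TZVP//B3LYP-D3(BJ)/def2-SVP in the gas phase that comes to 35.2 kcal/mol. What does the handling of the low vibrational modes do to this value? The optimised structures yield a barrier in free energy (low modes after Grimme, 1 atm) above the separated molecules at ωB97M-V/def2-TZVP//B3LYP-D3(BJ)/def2-SVP in the gas phase that comes to 35.2 kcal/mol. What remains is the standard state, and the answer to quote there is a barrier in free energy (low modes after Grimme, 1 M) above the separated molecules at ωB97M-V/def2-TZVP//B3LYP-D3(BJ)/def2-SVP in the gas phase that comes to 33.3 kcal/mol.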